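Bonds to make and break, with the drawing in front of me: `C[Si](C)(C)C[C:2]#[N+:3][CH-:6][C:8](C)=[O:5]>>C[Si](C)(C)C[c:2]1[o:5][c:8](C)[cH:6][n:3]1`. The step drawn here, read from left to right, is a ring closure of a C-acyl nitrile ylide to an oxazole. One bond forms, C2-O5, and no drawn connection between atoms breaks: everything else is a change of bond order. Writing the product with localized double bonds, C2-N3 drops from a triple to a double bond, C8-O5 drops to a single bond, and C6-C8 rises to a double bond. The reactant `C[C:8](=[O:5])[CH-:6][N+:3]#[C:2]C[Si](C)(C)C` is an open chain with two formal charges: plus on N3 and minus on C6, which carries one hydrogen and links N3 to the acyl carbon C8. C8 carries a methyl group and the carbonyl oxygen O5. C2 carries a methylene group, and that methylene is bonded to a silicon atom bearing three methyl groups. The product `C[c:8]1[cH:6][n:3][c:2](C[Si](C)(C)C)[o:5]1` has no formal charges and contains a five-membered ring of C2, O5, C8, C6 and N3, with O5 and N3 both bonded to C2. Every barrier is taken from the reactant at its lowest located minimum; barriers are told in electronic energy, at B3LYP-D3(BJ)/def2-SVP; the structures are the gas-phase ones throughout, and a solvent model is laid on them in single-point calculations. This step has a barrier of 2.0 kcal/mol in the gas phase and one of 2.8 kcal/mol in a conductor-like polarizable continuum model of toluene, a shift of +0.8 kcal/mol with the change of medium. With 38 steps of this class counted, the median shift of the barrier is +0.6 kcal/mol; eight of ten lie between +0.3 kcal/mol and +0.9 kcal/mol; this step belongs to those counted and lies within that span. Where a further step of this class comes in, the barrier in the conductor-like model of toluene is estimated as the one in the gas phase plus 0.6 kcal/mol, in most cases within 0.3 kcal/mol, the span's greatest distance from the median; what the margin covers is the shift's spread among the counted steps, not a model's error. For the step at hand, 2.0 kcal/mol plus 0.6 kcal/mol gives 2.6 kcal/mol; computed in the conductor-like model of toluene, the barrier is 2.8 kcal/mol, a distance of 0.2 kcal/mol, inside the margin; with nothing added the gap would be 0.8 kcal/mol.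

How often such an estimate holds was counted on some computed cases of the class; for further cases it may hold less often.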